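Two bonds to make and two to break is what this reaction comes down to, `C/[CH:4]=[N:2]/N.C[CH2:9][NH:5][OH:3]>>C[CH:4]([NH:2]N)[CH2:9]C.[O:3]=[NH:5]`: C9-C4 forms and H3-N2 forms, C9-N5 breaks and O3-H3 breaks. In the scheme, C4 starts with a methyl group and a hydrogen and is double-bonded to N2, which carries an amino group. On the other partner, N5 holds an ethyl group through C9, and O3 holds H3. The ethyl group has to leave N5 for C4, and H3 has to leave O3 for N2. C4-N2 drops to a single bond and N5-O3 rises to a double bond, which leaves a small molecule of one nitrogen and one oxygen as the second product.

The saddle point and the minima on both sides were optimised at B3LYP-D3(BJ)/def2-SVP in gas phase. At the saddle point, the reacting atoms C4, N2, H3, O3, N5 and C9 form a ring of six atoms. Every other level here is a single point on those optimised structures. How high is the barrier at the level of the optimisation? What do the other two levels give? How wide is the gap between them and the first?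

Unless something else is named, an energy here is an electronic energy at B3LYP-D3(BJ)/def2-SVP in the gas phase, and a barrier is counted from the separated molecules. For this step, the calculation starts from a barrier of 67.4 kcal/mol in electronic energy above the separated molecules at B3LYP-D3(BJ)/def2-SVP in the gas phase. The first single point gives a barrier of 75.9 kcal/mol in electronic energy above the separated molecules at B3LYP/def2-SVP//B3LYP-D3(BJ)/def2-SVP in the gas phase. The second comes to a barrier of 81.1 kcal/mol in electronic energy above the separated molecules at M06-2X/def2-TZVP//B3LYP-D3(BJ)/def2-SVP in the gas phase.

What about the two sides of the reaction, with the saddle point left out? The optimisation level gives a 19.5 kcal/mol reaction energy in electronic energy between the separate, relaxed molecules of the two sides at B3LYP-D3(BJ)/def2-SVP in the gas phase. The first single point gives a 22.6 kcal/mol reaction energy in electronic energy between the separate, relaxed molecules of the two sides at B3LYP/def2-SVP//B3LYP-D3(BJ)/def2-SVP in the gas phase. The second yields a 19.9 kcal/mol reaction energy in electronic energy between the separate, relaxed molecules of the two sides at M06-2X/def2-TZVP//B3LYP-D3(BJ)/def2-SVP in the gas phase.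

Now back to the barrier, to size the gaps in the same order of levels. In electronic energy in the gas phase, the change from B3LYP-D3(BJ)/def2-SVP to B3LYP/def2-SVP//B3LYP-D3(BJ)/def2-SVP raises the barrier, counted from the separated molecules, by 8.4 kcal/mol. For the remaining level of the three, in electronic energy in the gas phase, the change from B3LYP-D3(BJ)/def2-SVP to M06-2X/def2-TZVP//B3LYP-D3(BJ)/def2-SVP raises the barrier, counted from the separated molecules, by 13.7 kcal/mol.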